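The forecaster could see the structures, the bonds that change, the level and the medium; the numbers of the calculation stayed hidden from it. What it had before it was the step `COC(=O)C[N+:5](=[CH2:8])[O-:2].Cl[C:4]#[CH:3]>>COC(=O)C[N:5]1[CH2:8][CH:3]=[C:4](Cl)[O:2]1`. The step drawn here, read from left to right, is a 1,3-dipolar cycloaddition of a nitrone to an alkyne. Partner A is `[CH2:8]=[N+:5]([O-:2])CC(=O)OC`, which bears O2, N5 and C8, and partner B is `[CH:3]#[C:4]Cl`, which bears C3 and C4.

Reading the drawing is a matter of following the labels. In partner A, N5 carries the formal positive charge and O2 the formal negative charge, and N5 also bears the methylene group that leads to the methyl ester. C8 is the methylene end doubly bonded to N5. In partner B, C3 carries the hydrogen and C4 carries the chlorine. Two bonds form, C8-C3 and O2-C4, and the product holds a five-membered ring of N5, C8, C3, C4 and O2. C8-N5 drops to a single bond. C3-C4, a triple bond in partner B, is drawn double in the product.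

From the structures the forecaster reasoned that the chlorine on C4 would leave the terminal carbon C3 as the more electrophilic site. It thought that C8 would reach C3 first and that the oxygen end would be slower to bond to the chlorine-bearing carbon. The forecaster expected C8-C3 to be clearly shorter than O2-C4 at the transition state and guessed a length for each. The forecaster argued that alkynes would be poor partners because a linear unit would have to distort at the transition state. It judged that a single chlorine would activate partner B only slightly. It assumed that counting from a bound complex would spare part of the entropic cost of ordering the two partners, and it guessed a free-energy barrier on that reckoning. The forecaster concluded that the transition state would be central because both forming bonds would still be long and the ring still open.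

The calculation takes up these questions one at a time, beginning with the shape of the path. The path runs in one stage, and its saddle point has a single imaginary frequency of 415i cm-1. The optimised structure has C8-C3 measuring 2.27 Å at the transition state. The forecast of 2.20 Å for C8-C3 was 0.07 Å too short, which counts as a hit. On the oxygen side stands O2-C4 measuring 2.17 Å. The forecast of 2.32 Å for O2-C4 was 0.15 Å too long, which counts as a hit. The expectation that C8-C3 would be clearly shorter than O2-C4 does not hold, however: C8-C3 comes out longer. For comparison, the calculation has C8-C3 measuring 1.51 Å at the product end of the path and O2-C4 measuring 1.36 Å. As for the motion across the saddle point, C8-C3 makes up 60% of the stretching of the two forming bonds in the imaginary mode, and O2-C4 makes up 40% of the stretching of the two forming bonds in the imaginary mode.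

How far have the bonds come at this point? By bond order is meant the Wiberg bond order in the IAO basis, by charge the IAO charge, at B3LYP-D3(BJ)/def2-SVP. The bond order of C8-C3 at the transition state, 0.30, and that of O2-C4, 0.26, are about the same. Among the bonds present from the start, the optimised structure has C8-N5 with a bond order of 1.42 at the transition state, C3-C4 with a bond order of 2.50 and N5-O2 with a bond order of 1.25. C8-C3 has covered 30% of the way to its product bond order, and O2-C4 has covered 25% of the way to its product bond order. The two forming bonds have made 27% of their change in bond order on average. The blind forecast that the transition state would be central does not hold: the transition state is early.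

What remains is the energy of the step, and with it the orbitals of the two partners. Partner A has the HOMO of partner A at -6.3 eV at B3LYP-D3(BJ)/def2-SVP and the LUMO of partner A at -0.9 eV at B3LYP-D3(BJ)/def2-SVP. Partner B has the HOMO of partner B at -7.5 eV at B3LYP-D3(BJ)/def2-SVP and the LUMO of partner B at 0.9 eV at B3LYP-D3(BJ)/def2-SVP. The gap from the HOMO of partner A to the LUMO of partner B at B3LYP-D3(BJ)/def2-SVP, 7.2 eV, is larger than the gap from the HOMO of partner B to the LUMO of partner A at B3LYP-D3(BJ)/def2-SVP, 6.6 eV. Partner A has given up 0.07 e of charge at the transition state, and partner B has taken up 0.07 e of charge at the transition state.

What follows is free energy (low modes after Grimme, 1 M) at ωB97M-V/def2-TZVP on geometries from B3LYP-D3(BJ)/def2-SVP in the gas phase, with each barrier counted from the complex of the two partners, wherever nothing else is named. On the cost of deforming each partner, the electronic distortion energy of partner A at B3LYP-D3(BJ)/def2-SVP in the gas phase, 11.0 kcal/mol, and that of partner B, 10.3 kcal/mol, are about the same. Against that stands an electronic interaction energy of -15.6 kcal/mol between the two distorted partners at the transition state at B3LYP-D3(BJ)/def2-SVP in the gas phase. On the electronic side the path has a barrier of 5.6 kcal/mol in electronic energy above the separated molecules at B3LYP-D3(BJ)/def2-SVP in the gas phase. Across the whole step the calculation has a -50.2 kcal/mol reaction energy in free energy (low modes after Grimme, 1 M) between the minima at the two ends of the path at ωB97M-V/def2-TZVP//B3LYP-D3(BJ)/def2-SVP in the gas phase. Under the stated convention the climb comes to a barrier of 15.6 kcal/mol in free energy (low modes after Grimme, 1 M) above the complex of the two partners at ωB97M-V/def2-TZVP//B3LYP-D3(BJ)/def2-SVP in the gas phase. The blind forecast of 22.0 kcal/mol for the barrier in free energy (low modes after Grimme, 1 M) above the complex of the two partners at ωB97M-V/def2-TZVP//B3LYP-D3(BJ)/def2-SVP in the gas phase was 6.4 kcal/mol too high.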